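`CCC(=O)/[CH:6]=[CH:9]\C.C1CC1[C:8](=[O:2])[O:4][OH:5]>>CCC(=O)[C@H:6]1[C@@H:9](C)[O:5]1.C1CC1[C:8]([OH:2])=[O:4]`

`CCC(=O)/[CH:6]=[CH:9]\C.C[C:8](=[O:2])[O:4][OH:5]>>CCC(=O)[C@@H:6]1[C@H:9](C)[O:5]1.C[C:8]([OH:2])=[O:4]`

The two reactions drawn here belong to one class: read from left to right, each is an epoxidation of an alkene by a peracid (the Prilezhaev reaction).

The one change between the two structures is the group on C8: a cyclopropyl ring in the cyclopropyl member, a methyl group in the methyl member. C8 is the carbonyl carbon of the peracid: it bears the carbonyl oxygen O2 and the peroxy oxygen O4, and O4 is bonded to O5, which carries H5. The oxidant of the cyclopropyl member is peroxycyclopropanecarboxylic acid, that of the methyl member peracetic acid. The alkene partner is the same in both: an enone whose C9-C6 double bond, cis as drawn, has a methyl group on C9 and a propanoyl group on C6. In both reactions O5 passes to the alkene: C9-O5 and C6-O5 form, and C9-C6 drops to a single bond. O5-O4 breaks, and so does O5-H5; H5 passes to O2, where H5-O2 forms. O4-C8 rises to a double bond, and C8-O2 drops to a single bond. C8 keeps the same three neighbours, and the changed group stands on that carbon, next to O2 and O4, with C6, C9 and O5 further off. The products are the epoxy ketone, with O5 bridging C6 and C9, and a carboxylic acid: cyclopropanecarboxylic acid in the cyclopropyl member, acetic acid in the methyl member.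

A barrier means, for both members, the height above the separated molecules; both levels are asked on one set of geometries, optimised at B3LYP-D3(BJ)/def2-SVP; no lower barrier is named where the two lie within 1.0 kcal/mol; the kind of energy and the medium stay the same throughout: electronic energy, in the gas phase. At M06-2X/def2-TZVP one finds a barrier of 29.9 kcal/mol for the cyclopropyl member and of 28.7 kcal/mol for the methyl member; the gap is 1.2 kcal/mol, and the lower barrier is the methyl member's. The cyclopropyl member comes to a barrier of 25.7 kcal/mol at ωB97M-V/def2-TZVP, the methyl member to one of 24.4 kcal/mol: the methyl member has the lower one, by 1.3 kcal/mol. The barriers move by -4.2 kcal/mol for the cyclopropyl member and by -4.3 kcal/mol for the methyl member between M06-2X/def2-TZVP and ωB97M-V/def2-TZVP; with its sign, as the methyl member's barrier less the cyclopropyl member's, the gap reads -1.2 kcal/mol and then -1.3 kcal/mol: a move of 0.1 kcal/mol. For the 570 pairs counted in this class, which 412 reactions make up, a gap moves by 0.2 kcal/mol in the median where a barrier moves by 4.1 kcal/mol (sizes alone), and by 0.5 kcal/mol or less in eight pairs of ten; counted over the 443 pairs whose gap is called at M06-2X/def2-TZVP: the same order at ωB97M-V/def2-TZVP in 422, the other order in none, too close to call in 21; this pair is one of those counted. Where a further pair of the class comes in, the gap at ωB97M-V/def2-TZVP is usually found within 0.5 kcal/mol of the gap at M06-2X/def2-TZVP; a barrier by itself moves by 4.1 kcal/mol in the median, at least twice as far as a gap (0.2 kcal/mol); these numbers leave aside how near either level comes to the truth. This pair's own move of the gap, 0.1 kcal/mol, lies within the 0.5 kcal/mol of eight in ten; the methyl member has the lower barrier at M06-2X/def2-TZVP and at ωB97M-V/def2-TZVP alike: the order holds.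

How often such an estimate holds was counted on some computed cases of the class; for further cases it may hold less often.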